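`CC/[CH:8]=[N+:9](/C)[O-:7].C1CC1[CH:3]=[CH2:4]`

Two bonds have to be made, C8-C4 and O7-C3, and the step as drawn is `CC/[CH:8]=[N+:9](/C)[O-:7].C1CC1[CH:3]=[CH2:4]>>CC[C@H:8]1[N:9](C)[O:7][C@@H:3](C2CC2)[CH2:4]1`. No bond breaks outright. C8-N9 drops to a single bond, and C4-C3 drops to a single bond. The step drawn here, read from left to right, is a 1,3-dipolar cycloaddition of a nitrone to an alkene.

Start with the left side of the drawing. In the left-hand molecule, C8 carries an ethyl group and one hydrogen and is double-bonded to N9. N9 also carries a methyl group and O7, and the drawing puts a plus on N9 and a minus on O7. In the other molecule, C3 carries a cyclopropyl ring and one hydrogen, and C4 is the methylene end of the double bond.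

Now the right side. O7 is joined to C3, and C8 is joined to C4, so C4 ends up as a ring methylene between C8 and C3. N9 keeps its methyl group and is now a neutral ring nitrogen, bonded to C8 and O7. The product holds a five-membered ring with nitrogen and oxygen side by side. The ethyl group and the cyclopropyl ring come through untouched as substituents on that ring, and C8 and C3 are both drawn as stereocentres. The transition state in this calculation has the exo shape.

Anyone planning this step wants a height and a place on the path, so the terms for the numbers come here. For the energies, unless something else is named, an energy here is an electronic energy at B3LYP-D3(BJ)/def2-SVP in the gas phase and a barrier is counted from the complex of the two partners. For the bonds, by bond order is meant the Wiberg bond order in the IAO basis, by charge the IAO charge. The path has a single stage.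

Where along the path does the transition state lie? The transition state is reached at 47% of the stretch of the path in which the bonds change. Reading C8-C4 and O7-C3 there, at 47% of the stretch of the path in which the bonds change, the electronic energy at B3LYP-D3(BJ)/def2-SVP in the gas phase is 16.0 kcal/mol above the complex of the two partners, with C8-C4 at 2.12 Å (bond order 0.42), O7-C3 at 2.21 Å (0.31).

How high is the barrier? The calculation gives a 16.0 kcal/mol barrier at B3LYP-D3(BJ)/def2-SVP in the gas phase, in electronic energy, above the complex of the two partners. Beside it stands a 19.1 kcal/mol barrier at ωB97M-V/def2-TZVP//B3LYP-D3(BJ)/def2-SVP in the gas phase, in electronic energy, above the complex of the two partners.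

Is this transition state early or late? Early or late is judged here by the bond orders: on average the two forming bonds have come 38% of their way at the transition state (early under 40%, late over 60%), which makes it early; the place on the way, in per cent of the stretch, is a second measure.

Looking again at C8-C4 and O7-C3, at 97% of the stretch of the path in which the bonds change, the electronic energy at B3LYP-D3(BJ)/def2-SVP in the gas phase is 12.4 kcal/mol below the complex of the two partners, with C8-C4 at 1.58 Å (bond order 0.95), O7-C3 at 1.63 Å (0.82). From the point at 97% of that stretch the energy has 9.4 kcal/mol yet to fall to the minimum at the product end of the path. The step as a whole has a -21.8 kcal/mol reaction energy at B3LYP-D3(BJ)/def2-SVP in the gas phase, in electronic energy, between the minima at the two ends of the path.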